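`C[C@@:3]1([CH:4]=O)[CH:2]=[CH:6][CH:8]=[C:5]1C1CCCC1>>C[C:3]1=[CH:2][CH:6]=[CH:8][C@:5]1(C1CCCC1)[CH:4]=O`

`Cc1ccc([C:5]2=[CH:8][CH:6]=[CH:2][C@@:3]2(C)[CH:4]=O)cc1>>Cc1ccc([C@:5]2([CH:4]=O)[CH:8]=[CH:6][CH:2]=[C:3]2C)cc1`

Each of the two reactions drawn here, read from left to right, is a [1,5]-sigmatropic shift of an acyl group around a cyclopentadiene ring.

One group separates the two starting materials: the cyclopentyl member carries a cyclopentyl group at C5, and the 4-methylphenyl member carries a 4-methylphenyl group there, with the rest of the two drawings identical. The cyclopentyl group is a saturated five-membered ring, joined through one of its carbons. The 4-methylphenyl group is a benzene ring, with its methyl group on the ring carbon opposite the point of attachment. Each molecule is built on a five-membered carbon ring, and going round it one meets C3, C2, C6, C8 and C5, which closes back onto C3. C3 carries a methyl group and a formyl group whose carbon is C4. C6-C2 and C5-C8 are drawn as the ring's double bonds. In both reactions C4-C5 forms and C4-C3 breaks, and C4 keeps its oxygen and its hydrogen. C3-C2 rises to a double bond, and so does C8-C6, while C5-C8 and C6-C2 each drop to a single bond. The group that varies therefore stands directly on an atom that gains a bond, C5. Each product is an isomer of its reactant: C5 now bears both the formyl group and the varied group, and C3, with its methyl group, is a doubly bonded ring carbon.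

The kind of energy and the medium stay the same throughout: electronic energy, in the gas phase; the zero of both barriers is the reactant at its lowest located minimum; the energies at both levels rest on the geometries optimised at B3LYP-D3(BJ)/def2-SVP; which barrier is the lower is said only for gaps over 1.0 kcal/mol.

At B3LYP/def2-SVP the calculation gives 13.6 kcal/mol for the cyclopentyl member and 17.0 kcal/mol for the 4-methylphenyl member; the cyclopentyl member's is the lower by 3.4 kcal/mol.

At B3LYP-D3(BJ)/def2-SVP one finds a barrier of 13.8 kcal/mol for the cyclopentyl member and of 17.3 kcal/mol for the 4-methylphenyl member; the gap is 3.5 kcal/mol, and the lower barrier is the cyclopentyl member's.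

The cyclopentyl member's barrier moves by +0.2 kcal/mol from B3LYP/def2-SVP to B3LYP-D3(BJ)/def2-SVP, the 4-methylphenyl member's by +0.3 kcal/mol; the 4-methylphenyl member's barrier less the cyclopentyl member's makes a gap of +3.4 kcal/mol before the change and of +3.5 kcal/mol after, a move of 0.1 kcal/mol.

With 155 pairs of 129 reactions of this class counted, the median size of a barrier's move is 0.6 kcal/mol, that of a gap's move 0.3 kcal/mol; 0.6 kcal/mol or less is the move of eight gaps in ten; 65 of the pairs have a gap that is called at B3LYP/def2-SVP: at B3LYP-D3(BJ)/def2-SVP the order is kept in 56 of these, turned round in none and too close to call in 9; this pair is one of those counted.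

With a further pair of the class in view, carry the gap over from B3LYP/def2-SVP to B3LYP-D3(BJ)/def2-SVP unchanged and allow 0.6 kcal/mol, which covers eight cases of ten; a single barrier is another matter: its median move, 0.6 kcal/mol, is at least twice the gap's, 0.3 kcal/mol; what is counted is what the change of level does to a pair's gap, not the error of either level.

This pair's own move of the gap, 0.1 kcal/mol, lies within the 0.6 kcal/mol that covers eight cases of ten; the order of the two holds, with the cyclopentyl member the lower at B3LYP/def2-SVP as at B3LYP-D3(BJ)/def2-SVP.

How often such an estimate holds was counted on some computed cases of the class; for further cases it may hold less often.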